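Look with me at the reactant, `CC(C)(O)/[CH:8]=[C:6](/[O:2]C)[NH2:9]`, and read off what sits on the reacting atoms. C6 carries two heteroatoms: the methoxy oxygen O2 and the amino nitrogen N9. C6 is joined by a double bond to C8, and C8 bears one hydrogen and the carbon that holds two methyl groups and a hydroxyl group. Now the product, `CC(C)(O)[CH:8]([O:2]C)[C-:6]=[NH2+:9]`. Where is the methoxy group? It stands on C8. C6 is left with two neighbours, C8 and N9, and is drawn with a negative formal charge, while N9 is drawn with a positive one.

Which bonds have to change for that? C8-O2 forms and C6-O2 breaks, so the methoxy group shifts from one carbon to its neighbour. C6-C8 drops to a single bond, and C6-N9 rises to a double bond. What does the saddle point look like? O2, C6 and C8 make a three-membered ring there, and the C6-N9 bond lies outside that ring.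

The saddle point and the minima on both sides of it were optimised at B3LYP-D3(BJ)/def2-SVP in the gas phase. Two further levels were then applied as single points on those geometries. That leaves you with the questions of today. How high is the barrier of this methoxy shift? And by how much does the number differ when the level is changed while the geometries stay as they are?

One convention before any number: energies are given in electronic energy at B3LYP-D3(BJ)/def2-SVP in the gas phase, unless something else is named, and a barrier is counted from the minimum at the reactant end of the path.

Take the shifts as your starting point, one level at a time. For the saddle point of this step, going from B3LYP-D3(BJ)/def2-SVP to M06-2X/def2-TZVP//B3LYP-D3(BJ)/def2-SVP, in electronic energy in the gas phase, raises the barrier, counted from the minimum at the reactant end of the path, by 6.2 kcal/mol. And the other level? Here going from B3LYP-D3(BJ)/def2-SVP to ωB97M-V/def2-TZVP//B3LYP-D3(BJ)/def2-SVP, in electronic energy in the gas phase, raises the barrier, counted from the minimum at the reactant end of the path, by 1.7 kcal/mol.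

Now the barriers themselves, in the same order of levels: on the geometries optimised at B3LYP-D3(BJ)/def2-SVP, the saddle point's and those of the minima on both sides, the barrier in electronic energy above the minimum at the reactant end of the path in the gas phase comes to 85.5 kcal/mol at B3LYP-D3(BJ)/def2-SVP, 91.8 kcal/mol at M06-2X/def2-TZVP and 87.2 kcal/mol at ωB97M-V/def2-TZVP.

What about the energy between the two ends of the path? At the geometry's own level the methoxy shift has a 31.3 kcal/mol reaction energy in electronic energy between the minima at the two ends of the path at B3LYP-D3(BJ)/def2-SVP in the gas phase. The second level yields a 31.3 kcal/mol reaction energy in electronic energy between the minima at the two ends of the path at M06-2X/def2-TZVP//B3LYP-D3(BJ)/def2-SVP in the gas phase. The third level comes out with a 29.5 kcal/mol reaction energy in electronic energy between the minima at the two ends of the path at ωB97M-V/def2-TZVP//B3LYP-D3(BJ)/def2-SVP in the gas phase.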